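Before any number, what does the drawing itself commit to? The step as drawn is `CC[C:1]#[N+:2][S-:7].COC(=O)[C:4](C1CC1)=[O:3]>>CC[C:1]1=[N:2][S:7][O:3][C@:4]1(C(=O)OC)C1CC1`. In the partner on the left, C1 carries an ethyl group and is triply bonded to N2, which bears a positive charge and is joined to S7, which bears a negative charge. In the other partner, C4 carries a cyclopropyl group and a methyl ester group and is double bonded to O3. Two bonds form, C1-C4 and S7-O3. C4-O3 drops to a single bond, and C1-N2 stands as a double bond in the product.

As drawn, from left to right, this step is a 1,3-dipolar cycloaddition of a nitrile sulfide to a carbonyl group. This way round is one of two ways in which these two partners could add; calculation alone does not settle which way such partners take in an experiment.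

How high is the barrier of this step? And what has to be specified before that question has one answer: which kind of energy, counted from where, by which method? Unless something else is named, barriers are counted from the separated molecules and given in electronic energy, in the gas phase, at ωB97M-V/def2-TZVP//B3LYP-D3(BJ)/def2-SVP. On that footing the calculation gives a 14.2 kcal/mol barrier in electronic energy above the separated molecules at ωB97M-V/def2-TZVP//B3LYP-D3(BJ)/def2-SVP in the gas phase.

Does that number survive a change in the kind of energy? Zero-point energy is the vibrational energy that a molecule retains even in its lowest vibrational state. With that term included, the step has a 15.1 kcal/mol barrier in electronic energy with zero-point energy above the separated molecules at ωB97M-V/def2-TZVP//B3LYP-D3(BJ)/def2-SVP in the gas phase. The barrier, counted from the separated molecules, moves by 0.9 kcal/mol when electronic energy with zero-point energy takes the place of electronic energy at B3LYP-D3(BJ)/def2-SVP in the gas phase: the two values count as about the same.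

Enthalpy is the next candidate, and here the saddle point stands at a 14.5 kcal/mol barrier in enthalpy above the separated molecules at ωB97M-V/def2-TZVP//B3LYP-D3(BJ)/def2-SVP in the gas phase. The barrier, counted from the separated molecules, moves by 0.3 kcal/mol when enthalpy takes the place of electronic energy at B3LYP-D3(BJ)/def2-SVP in the gas phase: the two values count as about the same.

What about free energy? The harmonic treatment yields a 29.1 kcal/mol barrier in free energy (harmonic, 1 atm) above the separated molecules at ωB97M-V/def2-TZVP//B3LYP-D3(BJ)/def2-SVP in the gas phase. The barrier, counted from the separated molecules, rises by 14.9 kcal/mol when free energy (harmonic, 1 atm) takes the place of electronic energy at B3LYP-D3(BJ)/def2-SVP in the gas phase.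

Does the handling of the low modes matter? Treated after Grimme, they give a 29.4 kcal/mol barrier in free energy (low modes after Grimme, 1 atm) above the separated molecules at ωB97M-V/def2-TZVP//B3LYP-D3(BJ)/def2-SVP in the gas phase.

One choice remains open, the standard state. With harmonic modes, the other standard state gives a 27.2 kcal/mol barrier in free energy (harmonic, 1 M) above the separated molecules at ωB97M-V/def2-TZVP//B3LYP-D3(BJ)/def2-SVP in the gas phase. With the low modes after Grimme, it gives a 27.5 kcal/mol barrier in free energy (low modes after Grimme, 1 M) above the separated molecules at ωB97M-V/def2-TZVP//B3LYP-D3(BJ)/def2-SVP in the gas phase.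

Now hold the geometries and ask what the method alone does. The barrier in electronic energy above the separated molecules in the gas phase, always with the saddle point and the minima on both sides as optimised at B3LYP-D3(BJ)/def2-SVP, comes to 9.9 kcal/mol at B3LYP-D3(BJ)/def2-SVP, 11.4 kcal/mol at B3LYP-D3(BJ)/6-31G(d), 15.7 kcal/mol at M06-2X/6-31G(d), 8.3 kcal/mol at PBE0-D3(BJ)/def2-SVP and 14.2 kcal/mol at ωB97M-V/def2-TZVP. Taking the geometry's own level as the reference, from B3LYP-D3(BJ)/def2-SVP to B3LYP-D3(BJ)/6-31G(d)//B3LYP-D3(BJ)/def2-SVP the barrier, counted from the separated molecules, rises by 1.5 kcal/mol; both barriers are in electronic energy in the gas phase. Repeating the comparison, from B3LYP-D3(BJ)/def2-SVP to M06-2X/6-31G(d)//B3LYP-D3(BJ)/def2-SVP the barrier, counted from the separated molecules, rises by 5.8 kcal/mol; both barriers are in electronic energy in the gas phase. Once again, from B3LYP-D3(BJ)/def2-SVP to PBE0-D3(BJ)/def2-SVP//B3LYP-D3(BJ)/def2-SVP the barrier, counted from the separated molecules, falls by 1.6 kcal/mol; both barriers are in electronic energy in the gas phase.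

Where does the step lead? The geometry's own level finds a -2.1 kcal/mol reaction energy in electronic energy between the minima at the two ends of the path at B3LYP-D3(BJ)/def2-SVP in the gas phase. The home level finds a -14.6 kcal/mol reaction energy in electronic energy between the minima at the two ends of the path at ωB97M-V/def2-TZVP//B3LYP-D3(BJ)/def2-SVP in the gas phase.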